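Exam question: how high is the barrier of the step `C[S:6]C.C[CH:2](C)[Br:5]>>C[S+:6](C)[CH:2](C)C.[Br-:5]`, and what does "the barrier" mean for it?

As drawn, S6 carries two methyl groups and two lone pairs. C2 is a secondary carbon: it bears two methyl groups, one hydrogen and Br5. The bond S6-C2 forms and the bond C2-Br5 breaks. On the product side S6 bears three carbon groups and a formal positive charge, and Br5 stands alone as an anion, so two neutral molecules give two ions. The step drawn here, read from left to right, is a bimolecular alkylation of a sulfide by an alkyl halide to a sulfonium salt.

From the structures alone, a thioether would be a moderately weak nucleophile. The barrier should therefore lie above that of the corresponding amine alkylation. The two methyl groups on C2 were expected to hinder the backside approach and raise the barrier moderately. The forecaster thought that bromide should be a good leaving group. The forecaster reasoned that the polar medium would favour the transition state and the ions over the neutral reactants. For the balance of the step, the forecaster argued that the new carbon-sulfur bond would be weaker than the carbon-bromine bond lost. It thought that a sulfonium centre should cost energy, and that solvation of the two ions should compensate.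

Now the numbers, and first their convention: barriers are counted from the separated molecules; unless something else is named they are given in electronic energy, in a conductor-like polarizable continuum model of acetonitrile, at ωB97M-V/def2-TZVP//B3LYP-D3(BJ)/ma-def2-SVP (with p functions on hydrogen); the geometries were optimised in that medium too. The calculation finds a barrier of 18.6 kcal/mol in electronic energy above the separated molecules at ωB97M-V/def2-TZVP//B3LYP-D3(BJ)/ma-def2-SVP (with p functions on hydrogen) in a conductor-like polarizable continuum model of acetonitrile. The blind forecast of 25.0 kcal/mol for the barrier in electronic energy above the separated molecules at ωB97M-V/def2-TZVP//B3LYP-D3(BJ)/ma-def2-SVP (with p functions on hydrogen) in a conductor-like polarizable continuum model of acetonitrile was 6.4 kcal/mol too high.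

That figure is only the first of several kinds of energy for one and the same saddle point. Zero-point energy enters next, with a barrier of 18.3 kcal/mol in electronic energy with zero-point energy above the separated molecules at ωB97M-V/def2-TZVP//B3LYP-D3(BJ)/ma-def2-SVP (with p functions on hydrogen) in a conductor-like polarizable continuum model of acetonitrile. Enthalpy is the following kind, and it comes to a barrier of 18.8 kcal/mol in enthalpy above the separated molecules at ωB97M-V/def2-TZVP//B3LYP-D3(BJ)/ma-def2-SVP (with p functions on hydrogen) in a conductor-like polarizable continuum model of acetonitrile.

The free energy of activation is the Gibbs energy of the saddle point minus that of the separated reactants in their chosen standard state. Going from electronic energy to free energy (harmonic, 1 atm) at B3LYP-D3(BJ)/ma-def2-SVP (with p functions on hydrogen) in a conductor-like polarizable continuum model of acetonitrile raises the barrier, counted from the separated molecules, by 9.4 kcal/mol. The computed figure is then a barrier of 28.0 kcal/mol in free energy (harmonic, 1 atm) above the separated molecules at ωB97M-V/def2-TZVP//B3LYP-D3(BJ)/ma-def2-SVP (with p functions on hydrogen) in a conductor-like polarizable continuum model of acetonitrile. With the treatment of the low modes changed, the calculation has a barrier of 29.1 kcal/mol in free energy (low modes after Grimme, 1 atm) above the separated molecules at ωB97M-V/def2-TZVP//B3LYP-D3(BJ)/ma-def2-SVP (with p functions on hydrogen) in a conductor-like polarizable continuum model of acetonitrile.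

The standard state is the remaining choice, and the harmonic treatment then stands at a barrier of 26.1 kcal/mol in free energy (harmonic, 1 M) above the separated molecules at ωB97M-V/def2-TZVP//B3LYP-D3(BJ)/ma-def2-SVP (with p functions on hydrogen) in a conductor-like polarizable continuum model of acetonitrile. With the low modes after Grimme, that standard state yields a barrier of 27.2 kcal/mol in free energy (low modes after Grimme, 1 M) above the separated molecules at ωB97M-V/def2-TZVP//B3LYP-D3(BJ)/ma-def2-SVP (with p functions on hydrogen) in a conductor-like polarizable continuum model of acetonitrile.

Where does the step lead? The path has a -10.3 kcal/mol reaction energy in electronic energy between the minima at the two ends of the path at B3LYP-D3(BJ)/ma-def2-SVP (with p functions on hydrogen) in a conductor-like polarizable continuum model of acetonitrile. It also has a -10.6 kcal/mol reaction energy in electronic energy between the minima at the two ends of the path at ωB97M-V/def2-TZVP//B3LYP-D3(BJ)/ma-def2-SVP (with p functions on hydrogen) in a conductor-like polarizable continuum model of acetonitrile. The step carries a -7.3 kcal/mol reaction energy in electronic energy between the separate, relaxed molecules of the two sides at ωB97M-V/def2-TZVP//B3LYP-D3(BJ)/ma-def2-SVP (with p functions on hydrogen) in a conductor-like polarizable continuum model of acetonitrile. The blind forecast of -4.0 kcal/mol for the reaction energy in electronic energy between the separate, relaxed molecules of the two sides at ωB97M-V/def2-TZVP//B3LYP-D3(BJ)/ma-def2-SVP (with p functions on hydrogen) in a conductor-like polarizable continuum model of acetonitrile was 3.3 kcal/mol too high.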